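`Fc1ccc([C:9]#[N+:5][CH2-:4])cc1.COCC[C:7]#[CH:8]>>COCC[C:7]1=[CH:8][CH2:4][N:5]=[C:9]1c1ccc(F)cc1`

`Fc1ccc([C:9]#[N+:5][CH2-:4])cc1.COC(=O)OC[C:7]#[CH:8]>>COC(=O)OC[C:7]1=[CH:8][CH2:4][N:5]=[C:9]1c1ccc(F)cc1`

Each of the two reactions drawn here, read from left to right, is a 1,3-dipolar cycloaddition of a nitrile ylide to an alkyne.

Both reactions start from the same nitrile ylide. It is a three-atom chain: C9 carries a para-fluorophenyl ring and is triply bonded to N5, N5 bears the formal positive charge, and C4, a terminal methylene carbon, bears the formal negative charge. The other reactant is in both cases a terminal alkyne, with a triple bond between C7 and C8, a hydrogen on C8 and a methylene carbon on C7. In the methoxymethyl member and the methoxycarbonyloxy member alike, two bonds form: C9-C7 and C4-C8. No bond breaks as drawn, and C7-C8 drops to a double bond. The one group that is changed stands on the methylene carbon attached to C7. That methylene carbon forms no new bond, and the changed group therefore sits one carbon away from C7, the atom that gains a bond. In the methoxymethyl member the group is a methylene carbon carrying a methoxy oxygen; in the methoxycarbonyloxy member it is an oxygen bonded to a carbonyl carbon that carries a methoxy group. Each product contains a five-membered ring of four carbons and one nitrogen and has no formal charges. In that ring C7 is double-bonded to C8, C4 is a methylene carbon between C8 and N5, and N5 is double-bonded to C9, which keeps the para-fluorophenyl ring.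

For either member a barrier is the height above the separated molecules; both kinds of energy rest on the geometries computed at B3LYP-D3(BJ)/def2-SVP, and the harmonic frequencies are computed there too; at 1.0 kcal/mol or less a gap counts as too close to call; every barrier below is computed at B3LYP-D3(BJ)/def2-SVP in the gas phase; to get the zero-point-corrected energy, the harmonic vibrations' zero-point energy is added to the electronic energy. In electronic energy the calculation gives 6.2 kcal/mol for the methoxymethyl member and 2.5 kcal/mol for the methoxycarbonyloxy member: the methoxycarbonyloxy member has the lower one, by 3.7 kcal/mol. The barriers in the zero-point-corrected energy are 7.1 kcal/mol for the methoxymethyl member and 3.3 kcal/mol for the methoxycarbonyloxy member; the gap is 3.8 kcal/mol, and the lower barrier is the methoxycarbonyloxy member's. The change from electronic energy to the zero-point-corrected energy moves the methoxymethyl member's barrier by +0.9 kcal/mol and the methoxycarbonyloxy member's by +0.8 kcal/mol; the methoxycarbonyloxy member's barrier less the methoxymethyl member's makes a gap of -3.7 kcal/mol before the change and of -3.8 kcal/mol after, a move of 0.1 kcal/mol. Among 136 counted pairs that 153 reactions of the class form, barriers move by 0.9 kcal/mol in the median, gaps by 0.2 kcal/mol, each taken without its sign; in eight of ten pairs the gap moves by 0.4 kcal/mol at most; 99 of the pairs have a gap that is called in electronic energy: in the zero-point-corrected energy the order is kept in 94 of these, turned round in none and too close to call in 5; this pair is among those counted. With a further pair of the class in view, the gap in the zero-point-corrected energy is usually found within 0.4 kcal/mol of the gap in electronic energy; a barrier by itself moves by 0.9 kcal/mol in the median, at least twice as far as a gap (0.2 kcal/mol); none of these numbers says how accurate the harmonic treatment is. With 0.1 kcal/mol, the move of this pair's gap lies within the 0.4 kcal/mol that eight of ten keep; the methoxycarbonyloxy member has the lower barrier in electronic energy and in the zero-point-corrected energy alike: the order holds.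

How often such an estimate holds was counted on some computed cases of the class; for further cases it may hold less often.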